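`CC(=O)[CH:5]=[N+:3]=[N-:9].C[C:6](C)=[S:1]`

Bonds to track in this one are C5-S1 and N9-C6, both new, in `CC(=O)[CH:5]=[N+:3]=[N-:9].C[C:6](C)=[S:1]>>CC(=O)[C@@H:5]1[N:3]=[N:9][C:6](C)(C)[S:1]1`. As drawn, from left to right, this step is a 1,3-dipolar cycloaddition of a diazo compound to a thiocarbonyl group. Now the partners, for later me. In the diazo molecule, C5 carries one hydrogen and an acetyl group and is double-bonded to N3. N3 is the central nitrogen, with the formal plus charge, and N9 is the terminal nitrogen, with the formal minus charge. The other molecule is thioacetone: C6 carries two methyl groups and a double bond to S1. The diazo carbon C5 bonds to the sulfur, which makes C5-S1, and the terminal nitrogen N9 bonds to the thiocarbonyl carbon, which makes N9-C6. In the same step C5-N3 drops to a single bond, and S1-C6 drops to a single bond. What is new in the product is a five-membered ring with both formal charges gone: C5 now bears hydrogen, the acetyl group, N3 and S1, and is drawn as a defined stereocentre, while C6 bears its two methyl groups, S1 and N9. Both barriers count from the separated molecules, at B3LYP-D3(BJ)/def2-SVP in the gas phase, with geometries and harmonic frequencies of that level; in this class two molecules meet at the saddle point. Zero-point energy is what a molecule's vibrations keep at absolute zero; a barrier takes in its change from starting point to saddle point. In electronic energy the barrier is 6.0 kcal/mol, with zero-point energy 7.4 kcal/mol: this step's correction comes to +1.4 kcal/mol. In the 44 steps counted for this class the median correction is +1.4 kcal/mol, four in five from +1.0 kcal/mol to +1.8 kcal/mol; this step's correction lies inside that range. With 1.4 kcal/mol added, the electronic barrier met the barrier with zero-point energy within 0.4 kcal/mol in at least four of five counted steps; the same serves for a further step of the class. On this step the rule predicts 7.4 kcal/mol, the calculation finds 7.4 kcal/mol, 0.0 kcal/mol away, inside the margin.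

How often such an estimate holds was counted on some computed cases of the class; for further cases it may hold less often.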